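Nothing is taken on trust here; each claim waits for its number. Start at the reactant end, with every bond still as drawn: `CC(=O)[C:7](C[CH2:4]/[C:1](C)=[N:3]\[H])=[CH2:8]`. What does the drawing show? An imine carbon C1 carries a methyl group, the nitrogen N3 with its hydrogen H3, and the methylene C4. One further methylene links C4 to C7, and C7 bears an acetyl group and a double bond to the terminal methylene C8.

The products are `CC(=O)[C:7]1([CH3:8])C[CH2:4]1` and `C[C:1]#[N:3]`. Reading one side against the other gives the list of changes. H3 leaves nitrogen: N3-H3 breaks. It arrives at the terminal carbon: C8-H3 forms, and C8 turns into a methyl group. C4-C1 breaks and sets the nitrile free. C4-C7 forms, and a ring of three carbons closes in the ketone. C7-C8 drops to a single bond, and C1-N3 rises to a triple bond. The reacting atoms H3, N3, C1, C4, C7 and C8 form a ring of six atoms at the transition state.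

What remains open? How high is the barrier? Where on the path does the transition state lie? Do the four bonds change in one sweep or in separate episodes? And at the top, which of them has come how far?

Two conventions have to be fixed. For every energy below, the level is B3LYP-D3(BJ)/def2-SVP in the gas phase and the energies are given in electronic energy, unless something else is named; a barrier is counted from the minimum at the reactant end of the path. For the bonds, bond orders are Wiberg bond orders in the IAO basis.

Where do the atoms stand at the start of the stretch, and what does that place cost? In the calculation, 2% into the stretch of the path in which the bonds change, the electronic energy at B3LYP-D3(BJ)/def2-SVP in the gas phase stands at 28.6 kcal/mol above the minimum at the reactant end of the path; C8-H3 is 1.92 Å long (bond order 0.04), C4-C7 is 2.29 Å long (0.03), N3-H3 is 1.02 Å long (0.87), C4-C1 is 1.74 Å long (0.91).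

The next thing to know is where the top lies. Along the computed path, the transition state lies at 42% of the stretch of the path in which the bonds change. How is that position to be judged? Judged by how far the bond changes have come, the transition state is central.

What do the four bonds look like at that place? There, 42% into the stretch of the path in which the bonds change, the electronic energy at B3LYP-D3(BJ)/def2-SVP in the gas phase stands at 69.1 kcal/mol above the minimum at the reactant end of the path; C8-H3 is 1.25 Å long (bond order 0.57), C4-C7 is 2.09 Å long (0.37), N3-H3 is 1.43 Å long (0.33), C4-C1 is 2.09 Å long (0.46).

Two comparisons can be made at the top. For the hydrogen's two bonds, at the transition state, N3-H3 and C8-H3 are about equally far along. For the two new bonds, at the transition state, C8-H3 is further along than C4-C7.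

Is there any pause on the way? Along the path the bonds change in one stage.

How high is the climb, then? The path's own answer is a 69.1 kcal/mol barrier in electronic energy above the minimum at the reactant end of the path at B3LYP-D3(BJ)/def2-SVP in the gas phase. A second treatment of the same geometries yields a 76.7 kcal/mol barrier in electronic energy above the minimum at the reactant end of the path at ωB97M-V/def2-TZVP//B3LYP-D3(BJ)/def2-SVP in the gas phase.

What is left to check is the far end of the stretch, where the methyl group on C7 and the small ring are to be looked at. At that end, 100% into the stretch of the path in which the bonds change, the electronic energy at B3LYP-D3(BJ)/def2-SVP in the gas phase stands at 29.7 kcal/mol above the minimum at the reactant end of the path; C8-H3 is 1.10 Å long (bond order 0.90), C4-C7 is 1.62 Å long (0.87), N3-H3 is 1.89 Å long (0.05), C4-C1 is 2.52 Å long (0.03).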